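Question: for the endo cycloaddition `C/[CH:7]=[CH:4]/[CH:5]=[CH:6]/Cl.C[CH:3]=[O:9]>>C[C@@H:7]1[CH:4]=[CH:5][C@H:6](Cl)[O:9][C@@H:3]1C`, what does "the barrier" mean, and how does its value depend on the kind of energy and on the starting point of the count?

Answer. The drawn structures come first. In `C/[CH:7]=[CH:4]/[CH:5]=[CH:6]/Cl` the chain C7, C4, C5, C6 carries a methyl group on C7 and a chlorine atom on C6. In `C[CH:3]=[O:9]` the carbonyl carbon C3 carries a methyl group and is double-bonded to O9. Two bonds form: C7-C3 forms and C6-O9 forms. C7-C4 drops to a single bond, C5-C6 drops to a single bond, C3-O9 drops to a single bond, and C4-C5 rises to a double bond. The reacting atoms form a ring of six atoms at the endo transition state. The product `C[C@@H]1C=C[C@H](Cl)O[C@@H]1C` holds chlorine next to the ring oxygen and two methyl groups on neighbouring ring carbons.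

How high does this one saddle point lie, and against what? A convention is needed: unless something else is named, an energy here is an electronic energy at ωB97M-V/def2-TZVP on geometries from B3LYP-D3(BJ)/def2-SVP in the gas phase, and a barrier is counted from the separated molecules. Under it the calculation finds a 26.4 kcal/mol barrier in electronic energy above the separated molecules at ωB97M-V/def2-TZVP//B3LYP-D3(BJ)/def2-SVP in the gas phase.

Now the kind of energy is varied while the zero stays. With vibrational corrections from the geometry level, going from electronic energy to electronic energy with zero-point energy at B3LYP-D3(BJ)/def2-SVP in the gas phase raises the barrier, counted from the separated molecules, by 2.4 kcal/mol. The next kind is the enthalpy, where the climb comes out as a 27.5 kcal/mol barrier in enthalpy above the separated molecules at ωB97M-V/def2-TZVP//B3LYP-D3(BJ)/def2-SVP in the gas phase.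

Which kind comes next? The free energy of activation is the difference in free energy between the transition state and the chosen starting point, the quantity that enters a rate expression.

For this step the computed value is a 42.1 kcal/mol barrier in free energy (harmonic, 1 atm) above the separated molecules at ωB97M-V/def2-TZVP//B3LYP-D3(BJ)/def2-SVP in the gas phase. What does another treatment of the low modes give? The answer is a 42.2 kcal/mol barrier in free energy (low modes after Grimme, 1 atm) above the separated molecules at ωB97M-V/def2-TZVP//B3LYP-D3(BJ)/def2-SVP in the gas phase. What does the other standard state give? With the harmonic treatment kept, the saddle point stands at a 40.2 kcal/mol barrier in free energy (harmonic, 1 M) above the separated molecules at ωB97M-V/def2-TZVP//B3LYP-D3(BJ)/def2-SVP in the gas phase.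

Next the starting point of the count is varied. The two partners form a complex, which is a zero of its own. In the bare energy the optimised structures yield a 28.2 kcal/mol barrier in electronic energy above the complex of the two partners at ωB97M-V/def2-TZVP//B3LYP-D3(BJ)/def2-SVP in the gas phase. In the harmonic free energy the same zero leads to a 34.0 kcal/mol barrier in free energy (harmonic, 1 atm) above the complex of the two partners at ωB97M-V/def2-TZVP//B3LYP-D3(BJ)/def2-SVP in the gas phase. How far apart do the two zeros lie at the geometry level? There, counted from the complex of the two partners the barrier in electronic energy at B3LYP-D3(BJ)/def2-SVP in the gas phase is 3.5 kcal/mol higher than counted from the separated molecules. Keep basis-set superposition in mind: with a double-zeta basis, partners that sit close use each other's basis functions, so the complex and the saddle point both come out a few kcal/mol too low relative to the separated molecules.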